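`C/[CH:7]=[CH:8]/[CH:5]=[CH2:3].NC(=O)[CH:4]=[CH2:2]`

On seeing the structures, the forecaster reasoned that the four-carbon unit would add across the double bond of the amide-bearing molecule in a single ring closure. The amide group on C4 should, the forecaster argued, polarise that double bond and leave C2 as the carbon readiest to accept bonding. The forecaster thought that the methyl group on C7 would hamper the approach to C2 and stretch that contact. The two influences were expected to cancel roughly, and C7-C2 should then come out only slightly the shorter of the two contacts. For the energy, the forecaster judged this pairing of ends to be the poorer electronic match of the two possible ones, so the barrier should sit somewhat above that of the other pairing. The forecaster assumed that joining two molecules into one would add an entropic cost on top of the electronic climb. As to the look of the saddle point, the forecaster reasoned that the contacts would still be long and the ring not yet puckered, and it reasoned from this to a central position.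

What has to be settled before any number is read? The names, to begin with: partner A is `[CH2:3]=[CH:5]/[CH:8]=[CH:7]/C`, which bears C3, C5, C7 and C8, and partner B is `[CH2:2]=[CH:4]C(N)=O`, which bears C2 and C4. As drawn, the reaction is `C/[CH:7]=[CH:8]/[CH:5]=[CH2:3].NC(=O)[CH:4]=[CH2:2]>>C[C@@H:7]1[CH:8]=[CH:5][CH2:3][C@@H:4](C(N)=O)[CH2:2]1`. C3-C4 forms and C7-C2 forms, and the product holds a ring of six atoms. The drawn structures also show that C5-C8 rises to a double bond, while C3-C5 drops to a single bond, C8-C7 drops to a single bond and C4-C2 drops to a single bond.

Does all of this happen in one go? In the calculation, the path has a single stage, and the saddle point, exo with the reacting atoms in a ring of six, has a single imaginary frequency of 467i cm-1.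

How long are the two contacts there? The optimised structure has C3-C4 at 2.37 Å at the transition state. The forecast of 2.30 Å for C3-C4 was 0.07 Å too short, which counts as a hit. The other contact appears as C7-C2 at 2.14 Å. For this second distance, the forecast of 2.20 Å for C7-C2 was 0.06 Å too long, which counts as a hit.

What does it cost to get there? A convention is needed before any energy: energies are given in free energy (harmonic, 1 M) at ωB97M-V/def2-TZVP//B3LYP-D3(BJ)/def2-SVP in the gas phase, unless something else is named, and a barrier is counted from the separated molecules. It is worth asking what the climb consists of in electronic terms, and here the 19.2 kcal/mol of electronic energy to distort partner A, the 9.3 kcal/mol of electronic energy to distort partner B and the electronic interaction energy of -17.0 kcal/mol between them add up to the barrier of 11.5 kcal/mol in electronic energy above the separated molecules at B3LYP-D3(BJ)/def2-SVP in the gas phase. How much does the answer depend on the functional? Across the methods tried, the barrier in free energy (harmonic, 1 M) above the separated molecules in the gas phase, always with the saddle point and the minima on both sides as optimised at B3LYP-D3(BJ)/def2-SVP, comes to 24.8 kcal/mol at B3LYP-D3(BJ)/def2-SVP, 24.5 kcal/mol at B3LYP-D3(BJ)/6-31G(d), 25.2 kcal/mol at PBE0-D3(BJ)/def2-TZVP, 30.5 kcal/mol at ωB97X-D/6-311+G(d,p) and 30.8 kcal/mol at ωB97M-V/def2-TZVP. On the height of the climb, the blind forecast of 31.5 kcal/mol for the barrier in free energy (harmonic, 1 M) above the separated molecules at ωB97M-V/def2-TZVP//B3LYP-D3(BJ)/def2-SVP in the gas phase was 0.7 kcal/mol too high, which counts as a hit.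

Where along the way from reactants to product does the saddle point lie? Lengths alone do not say, and a measure of bonding is required: by bond order is meant the Wiberg bond order in the IAO basis, at B3LYP-D3(BJ)/def2-SVP. On that measure, C3-C4 has made 31% of its change in bond order at the transition state, and C7-C2 has made 41% of its change in bond order. Over both contacts, the two forming bonds have made 36% of their change in bond order on average. That leaves the position itself: the blind forecast that the transition state would be central does not hold: the transition state is early.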